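The step is drawn as `O=C1CC/[N+:1](=[CH:9]\c2ccccc2)[N-:7]1.[CH2:8]=[O:3]>>O=C1CC[N:1]2[C@H:9](c3ccccc3)[CH2:8][O:3][N:7]12`. In the first reactant, C9 carries a phenyl group and one hydrogen, and a double bond joins it to N1, the atom with the formal positive charge. N7 stands next to N1, holds the formal negative charge and is bonded to the carbonyl carbon of the ring. In the second reactant, `[CH2:8]=[O:3]`, C8 carries two hydrogens and a double bond to O3. Two bonds form, C9-C8 and N7-O3. C9-N1 drops to a single bond, and C8-O3 drops to a single bond. A new ring closes through N1, C9, C8, O3 and N7. The step drawn here, read from left to right, is a 1,3-dipolar cycloaddition of an azomethine imine to a carbonyl group. This way round is one of two ways in which these two partners could add; calculation alone does not settle which way such partners take in an experiment.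

How high does the saddle point of this step stand above the separated molecules? What becomes of that height when the kind of energy, the level of theory or the medium changes?

As a convention, what follows is electronic energy at ωB97M-V/def2-TZVP on geometries from B3LYP-D3(BJ)/def2-SVP in the gas phase, with each barrier counted from the separated molecules, wherever nothing else is named. The calculation gives the step a 16.3 kcal/mol barrier above the separated molecules, in electronic energy at ωB97M-V/def2-TZVP//B3LYP-D3(BJ)/def2-SVP in the gas phase. The zero-point correction comes first on the way from this bare number, and with it the step shows an 18.9 kcal/mol barrier above the separated molecules, in electronic energy with zero-point energy at ωB97M-V/def2-TZVP//B3LYP-D3(BJ)/def2-SVP in the gas phase. On the geometry's own level, the barrier, counted from the separated molecules, rises by 2.6 kcal/mol when electronic energy with zero-point energy takes the place of electronic energy at B3LYP-D3(BJ)/def2-SVP in the gas phase. Enthalpy is the next kind, and the saddle point then stands at a 17.6 kcal/mol barrier above the separated molecules, in enthalpy at ωB97M-V/def2-TZVP//B3LYP-D3(BJ)/def2-SVP in the gas phase.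

The free energy of activation is the free energy of the saddle point minus that of the separated reactants, at a stated temperature and standard state. For this quantity the step has a 31.2 kcal/mol barrier above the separated molecules, in free energy (harmonic, 1 atm) at ωB97M-V/def2-TZVP//B3LYP-D3(BJ)/def2-SVP in the gas phase. The treatment of the low modes is the next choice, and it leads to a 31.0 kcal/mol barrier above the separated molecules, in free energy (low modes after Grimme, 1 atm) at ωB97M-V/def2-TZVP//B3LYP-D3(BJ)/def2-SVP in the gas phase. The standard state is the last choice, and there the calculation places a 29.3 kcal/mol barrier above the separated molecules, in free energy (harmonic, 1 M) at ωB97M-V/def2-TZVP//B3LYP-D3(BJ)/def2-SVP in the gas phase. The same choice, made together with the low-mode treatment, leads to a 29.1 kcal/mol barrier above the separated molecules, in free energy (low modes after Grimme, 1 M) at ωB97M-V/def2-TZVP//B3LYP-D3(BJ)/def2-SVP in the gas phase. As a shift, the barrier, counted from the separated molecules, rises by 12.8 kcal/mol when free energy (low modes after Grimme, 1 M) takes the place of electronic energy at B3LYP-D3(BJ)/def2-SVP in the gas phase.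

Now the kind of energy stays electronic and the geometries stay as they are, while the level changes. One set of structures, the saddle point and the minima on both sides as optimised at B3LYP-D3(BJ)/def2-SVP, gives a barrier in electronic energy above the separated molecules in the gas phase of 15.6 kcal/mol at B3LYP-D3(BJ)/def2-SVP, 19.8 kcal/mol at B3LYP-D3(BJ)/def2-TZVP, 14.5 kcal/mol at ωB97X-D/def2-SVP, 18.3 kcal/mol at ωB97X-D/def2-TZVP and 16.3 kcal/mol at ωB97M-V/def2-TZVP. The first comparison stays within one functional: in electronic energy in the gas phase, the change from B3LYP-D3(BJ)/def2-SVP to B3LYP-D3(BJ)/def2-TZVP//B3LYP-D3(BJ)/def2-SVP raises the barrier, counted from the separated molecules, by 4.2 kcal/mol. A second functional brings one comparison for each of its two levels. The first of these is that in electronic energy in the gas phase, the change from B3LYP-D3(BJ)/def2-SVP to ωB97X-D/def2-SVP//B3LYP-D3(BJ)/def2-SVP lowers the barrier, counted from the separated molecules, by 1.1 kcal/mol. The other is that in electronic energy in the gas phase, the change from B3LYP-D3(BJ)/def2-SVP to ωB97X-D/def2-TZVP//B3LYP-D3(BJ)/def2-SVP raises the barrier, counted from the separated molecules, by 2.7 kcal/mol.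

The medium is the last variable, with four continuum treatments, two for each solvent. Going from the gas phase to a conductor-like polarizable continuum model of acetonitrile at B3LYP-D3(BJ)/def2-SVP, in electronic energy, raises the barrier, counted from the separated molecules, by 3.3 kcal/mol. Next, going from the gas phase to the SMD (solvation model based on density) continuum model of acetonitrile at B3LYP-D3(BJ)/def2-SVP, in electronic energy, raises the barrier, counted from the separated molecules, by 1.9 kcal/mol. For the second solvent, going from the gas phase to a conductor-like polarizable continuum model of toluene at B3LYP-D3(BJ)/def2-SVP, in electronic energy, raises the barrier, counted from the separated molecules, by 1.7 kcal/mol. Finally, going from the gas phase to the SMD (solvation model based on density) continuum model of toluene at B3LYP-D3(BJ)/def2-SVP, in electronic energy, moves the barrier, counted from the separated molecules, by 0.8 kcal/mol: the two values count as about the same.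

What remains is where the path ends, at `O=C1CCN2[C@H](c3ccccc3)CON12`. The step has a 21.2 kcal/mol reaction energy between the minima at the two ends of the path, in electronic energy at B3LYP-D3(BJ)/def2-SVP in the gas phase. It also has a 12.3 kcal/mol reaction energy between the minima at the two ends of the path, in electronic energy at ωB97M-V/def2-TZVP//B3LYP-D3(BJ)/def2-SVP in the gas phase.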